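`COC/[C:4](=[N:8]\C)[CH:7]=[C:3](C)[CH3:6]>>COC/[C:4]([NH:8]C)=[CH:7]/[C:3](C)=[CH2:6]`

`CCC/[C:4]([CH:7]=[C:3](C)[CH3:6])=[N:8]\C>>CCC/[C:4](=[CH:7]/[C:3](C)=[CH2:6])[NH:8]C`

Read from left to right, both reactions drawn here are of one class: each is a [1,5] sigmatropic shift of hydrogen from a methyl group, cis to the imine carbon and facing the lone pair of nitrogen, to the nitrogen of a 1-azadiene, giving a dienamine.

Same in both reactions: N8 and C4 are joined by the imine double bond, C7 and C3 by a carbon-carbon double bond, and a single bond links C4 to C7. N8 carries a methyl group. C3 carries two methyl groups; one of them is C6, which holds H6. Both reactants are therefore the same azadiene apart from one group. H6-C6 breaks and H6-N8 forms. Along the chain, C6-C3 rises to a double bond, C3-C7 drops to a single bond, C7-C4 rises to a double bond and C4-N8 drops to a single bond. Each product is a dienamine: N8 holds the former H6, its methyl group and C4, and the second methyl group on C3 stays untouched.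

The one change is the group on C4: methoxymethyl in the methoxymethyl member, propyl in the propyl member. Each group is a chain of three heavy atoms, and its middle atom is oxygen in the first and carbon in the second. C4 forms no new bond to a new partner and loses none. It lies in the chain of changing bonds, directly bonded to N8, the atom that takes up H6.

The barriers are given at B3LYP-D3(BJ)/def2-SVP, in the gas phase, all of them; which barrier is the lower is said only for gaps over 1.0 kcal/mol; the two barriers have the same kind of zero: the reactant at its lowest located minimum; each structure is optimised at B3LYP-D3(BJ)/def2-SVP, and the harmonic frequencies are computed on it at the same level; 298.15 K and 1 atm, ideal gas, are the conditions of the free energies.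

In electronic energy the calculation gives 22.7 kcal/mol for the methoxymethyl member and 23.1 kcal/mol for the propyl member; at 0.4 kcal/mol apart the two are too close to call.

The methoxymethyl member's barrier stands at 21.5 kcal/mol and the propyl member's at 22.6 kcal/mol in free energy; between the two lies a gap of 1.1 kcal/mol, the methoxymethyl member being the lower.

Between electronic energy and free energy the two barriers move by -1.2 kcal/mol (the methoxymethyl member) and -0.5 kcal/mol (the propyl member); with its sign, as the propyl member's barrier less the methoxymethyl member's, the gap reads +0.4 kcal/mol and then +1.1 kcal/mol: a move of 0.7 kcal/mol.

Among 163 counted pairs that 135 reactions of the class form, a barrier's move has a median size of 1.9 kcal/mol, a gap's move one of 0.3 kcal/mol, and eight of ten gaps move by no more than 0.7 kcal/mol; the order that is called in electronic energy, in 91 pairs, stands in free energy in 83, is turned round in none and is too close to call in 8; this pair is among those counted.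

If a further pair of this class is in question, the gap in free energy is estimated as the gap in electronic energy, plus or minus 0.7 kcal/mol in eight cases of ten; a barrier by itself moves by 1.9 kcal/mol in the median, at least twice as far as a gap (0.3 kcal/mol); what is counted is what the change of the kind of energy does to a pair's gap, not the error of the harmonic treatment.

The gap of this pair moves by 0.7 kcal/mol, which lies within the 0.7 kcal/mol that covers eight cases of ten; the order of the two is too close to call in electronic energy and called in free energy, with the methoxymethyl member the lower.

How often such an estimate holds was counted on some computed cases of the class; for further cases it may hold less often.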